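In `CC(C)C[C:2](=[CH2:9])[CH2:4][N+:6](C)(C)[O-:7]>>CC(C)C[C:2]([CH2:9][O:7][N:6](C)C)=[CH2:4]`, the bond to be made is C9-O7 and the bond to be broken is C4-N6. As drawn, from left to right, this step is a [2,3]-Meisenheimer rearrangement of an allylic amine oxide. The reactant is neutral overall and carries two formal charges: N6 is positive and O7, bonded to it, is negative. Its carbon skeleton has a terminal methylene, C9, drawn double to C2, and a second methylene, C4, that links C2 to N6. The atoms O7, N6, C4, C2 and C9 form a chain in the reactant, and no bond joins its two ends. The product is an uncharged isomer of the reactant: no atom bears a formal charge, and O7 stands between C9 and N6. In the same step, C2-C4 rises to a double bond, with C4 as the terminal methylene of the product, and C9-C2 drops to a single bond, with C9 as a methylene attached to O7. Two methyl groups sit on N6, and an isobutyl group sits on C2. For both reaction energies the reactant side's energy is taken off the product side's: a difference between the reactant and the product, each at its lowest located minimum; in this class one molecule becomes another; everything here is at B3LYP-D3(BJ)/def2-SVP in the gas phase, the geometries and harmonic frequencies too. This step has an electronic reaction energy of -14.1 kcal/mol; with zero-point energy it stands at -14.9 kcal/mol: a correction of -0.8 kcal/mol. Zero-point energy is what vibrations hold even at absolute zero, and the correction is its change from the reactant side to the product side; the number of molecules stays the same, so no free motion is traded for vibration: the correction comes from vibrations that have grown stiffer or softer. Across all classes, over 17,607 computed steps in which one molecule becomes another (none larger than 26 non-hydrogen atoms), the correction has a median of 0.0 kcal/mol, and four in five lie between -0.9 kcal/mol and +1.9 kcal/mol; for any such step of a class not counted here the rule by the count of molecules lets the electronic reaction energy stand as the estimate; margin 1.9 kcal/mol. Among 91 counted steps of this class the median correction is -0.6 kcal/mol; -1.0 kcal/mol to -0.1 kcal/mol holds four in five; the step told here stands inside that range. The class's rule gives a further step's reaction energy with zero-point energy as its electronic reaction energy less 0.6 kcal/mol, and its margin is 0.5 kcal/mol, and at least four in five of the counted corrections lie that near the median; neither margin says how accurate a reaction energy is at this level: each measures the spread of the correction; this class's margin exceeds half of its median correction (0.5 kcal/mol against 0.6 kcal/mol): four in five counted steps are corrected the same way, by anything from -1.0 kcal/mol to -0.1 kcal/mol, so the class's rule gives the sign rather than the amount. On this step the rule by the count of molecules adds nothing: -14.1 kcal/mol against -14.9 kcal/mol computed, 0.8 kcal/mol apart, inside the count's margin of 1.9 kcal/mol. The class's rule, worked likewise: -14.1 kcal/mol less 0.6 kcal/mol gives -14.7 kcal/mol, and that lies 0.2 kcal/mol from the computed -14.9 kcal/mol, inside the class's margin of 0.5 kcal/mol; on this step the class's rule is the closer of the two.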